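`O=[C:6]=[CH:3]F.CCOC[CH:8]=[O:4]>>CCOC[C@@H:8]1[C@H:3](F)[C:6](=O)[O:4]1`

`O=[C:6]=[CH:3]Br.CCOC[CH:8]=[O:4]>>CCOC[C@@H:8]1[C@H:3](Br)[C:6](=O)[O:4]1`

As drawn, from left to right, either reaction is a [2+2] cycloaddition of a ketene with a carbonyl compound to a beta-lactone.

The single change between the two structures is the halogen on C3: a fluorine atom in the fluoro member, a bromine atom in the bromo member. The ketene is fluoroketene in the fluoro member and bromoketene in the bromo member. In each, C3 carries the halogen and one hydrogen and is double bonded to C6, the central carbon, which is double bonded in turn to its oxygen. The partner in both reactions is ethoxyacetaldehyde, whose aldehyde carbon C8 carries one hydrogen and an ethoxymethyl group and is double bonded to O4. Two bonds form in each reaction: C3-C8 joins the halogen-bearing ketene carbon to the aldehyde carbon, and C6-O4 joins the central ketene carbon to the aldehyde oxygen. C3-C6 drops to a single bond, and C8-O4 drops to a single bond. The changed group therefore sits directly on an atom that gains a bond. Each product holds a four-membered ring, a beta-lactone. Its ring atoms are C3, C6, O4 and C8, with a carbonyl group at C6, the halogen at C3 and the ethoxymethyl group at C8.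

Every barrier below is an electronic energy in the gas phase; the two barriers have one kind of zero: the separated molecules; no lower barrier is named where the two lie within 1.0 kcal/mol; one set of geometries, from B3LYP-D3(BJ)/def2-SVP, serves both levels. At B3LYP-D3(BJ)/def2-SVP the barrier is 7.8 kcal/mol for the fluoro member and 15.7 kcal/mol for the bromo member; the gap is 7.9 kcal/mol, and the lower barrier is the fluoro member's. The barriers at B3LYP-D3(BJ)/def2-TZVP are 11.6 kcal/mol for the fluoro member and 19.3 kcal/mol for the bromo member; between the two lies a gap of 7.7 kcal/mol, the fluoro member being the lower. Between B3LYP-D3(BJ)/def2-SVP and B3LYP-D3(BJ)/def2-TZVP the two barriers move by +3.8 kcal/mol (the fluoro member) and +3.6 kcal/mol (the bromo member); the bromo member's barrier less the fluoro member's makes a gap of +7.9 kcal/mol before the change and of +7.7 kcal/mol after, a move of 0.2 kcal/mol. With 461 pairs of 357 reactions of this class counted, the same change of level moves a barrier by 2.8 kcal/mol in the median and a pair's gap by 0.4 kcal/mol, sizes without sign; eight of ten gaps move by 0.8 kcal/mol or less; where the gap is called at B3LYP-D3(BJ)/def2-SVP, in 338 pairs, the order holds at B3LYP-D3(BJ)/def2-TZVP in 323, turns in none and is too close to call in 15; this pair is one of those counted. With a further pair of the class in view, the estimate of the gap at B3LYP-D3(BJ)/def2-TZVP is the gap at B3LYP-D3(BJ)/def2-SVP, to within 0.8 kcal/mol in eight cases of ten; a single barrier is another matter: its median move, 2.8 kcal/mol, is at least twice the gap's, 0.4 kcal/mol; these numbers are on the change of level alone, not on how true either level is. The gap of this pair moves by 0.2 kcal/mol, which lies within the 0.8 kcal/mol of eight in ten; the pair's order holds: the fluoro member has the lower barrier at B3LYP-D3(BJ)/def2-SVP and at B3LYP-D3(BJ)/def2-TZVP.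

How often such an estimate holds was counted on some computed cases of the class; for further cases it may hold less often.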